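The ring of atoms in which the bonds change has six members at the saddle point, and it can be read off the reaction as drawn: `CC(=O)N[c:6]1o[cH:1][cH:9][cH:8]1.c1cc(C[CH:4]=[O:2])co1>>CC(=O)N[C@:6]12O[C@H:1]([CH:9]=[CH:8]1)[C@@H:4](Cc1ccoc1)[O:2]2`.

The step drawn here, read from left to right, is a hetero-Diels-Alder reaction of a diene with a heterodienophile.

Start on the left. In `CC(=O)N[c:6]1[cH:8][cH:9][cH:1]o1`, the amide nitrogen sits on C6, and the ring oxygen joins C6 to C1. Read around that five-membered ring, C6 and C8 are doubly bonded, as are C9 and C1. The partner `[O:2]=[CH:4]Cc1ccoc1` brings the aldehyde carbon C4, doubly bonded to O2, and a methylene links C4 to a second furan ring.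

Two bonds form: C1-C4 and C6-O2. C4-O2 drops to a single bond, C1-C9 and C8-C6 drop to single bonds as well, and C9-C8 rises to a double bond. The old ring oxygen stays as a bridge between C1 and C6 in the product.

The saddle point and the minima on both sides were optimised at B3LYP-D3(BJ)/def2-SVP. Every other level here is a single point on those structures. How high is the barrier to this bond making? How far does that number differ from level to level? And where does the product end up relative to the two starting molecules?

To put numbers on these questions, energies are given in electronic energy at B3LYP-D3(BJ)/def2-SVP in the gas phase and a barrier is counted from the separated molecules, unless something else is named. On the optimised structures, the step has a barrier of 15.3 kcal/mol at B3LYP-D3(BJ)/def2-SVP in the gas phase, in electronic energy, above the separated molecules. Keeping those structures, the next level gives a barrier of 16.7 kcal/mol at ωB97X-D/def2-SVP//B3LYP-D3(BJ)/def2-SVP in the gas phase, in electronic energy, above the separated molecules. With the same range-separated method and the other basis set, the step shows a barrier of 18.4 kcal/mol at ωB97X-D/6-311+G(d,p)//B3LYP-D3(BJ)/def2-SVP in the gas phase, in electronic energy, above the separated molecules.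

Now the two ends of the step. The product and the starting molecules are separated by a reaction energy of 2.6 kcal/mol at B3LYP-D3(BJ)/def2-SVP in the gas phase, in electronic energy, between the separate, relaxed molecules of the two sides. The next level gives a reaction energy of -2.3 kcal/mol at ωB97X-D/def2-SVP//B3LYP-D3(BJ)/def2-SVP in the gas phase, in electronic energy, between the separate, relaxed molecules of the two sides. The remaining level gives a reaction energy of -0.6 kcal/mol at ωB97X-D/6-311+G(d,p)//B3LYP-D3(BJ)/def2-SVP in the gas phase, in electronic energy, between the separate, relaxed molecules of the two sides.

Back to the barrier, taking the levels in the same order. In electronic energy in the gas phase, the change from B3LYP-D3(BJ)/def2-SVP to ωB97X-D/def2-SVP//B3LYP-D3(BJ)/def2-SVP raises the barrier, counted from the separated molecules, by 1.4 kcal/mol. For the remaining level, in electronic energy in the gas phase, the change from B3LYP-D3(BJ)/def2-SVP to ωB97X-D/6-311+G(d,p)//B3LYP-D3(BJ)/def2-SVP raises the barrier, counted from the separated molecules, by 3.1 kcal/mol.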